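How far off was a forecast for this reaction that was made from the bare structures alone?

Begin with what the forecaster could see, and what not. It could see the two molecules, the product and the bonds that change, and it could see no number of the calculation. The reaction as drawn is `C/[CH:4]=[CH:5]/[CH:7]=[O:8].CS/[CH:9]=[CH:6]/C>>CS[C@H:9]1[O:8][CH:7]=[CH:5][C@@H:4](C)[C@@H:6]1C`. The step drawn here, read from left to right, is a hetero-Diels-Alder reaction of a heterodiene with an alkene. The donor group on the alkene sits under the heterodiene's two inner atoms, and the group on the alkene's other carbon points away from them.

Let us read the drawing slowly before anything else. Partner A is `C/[CH:4]=[CH:5]/[CH:7]=[O:8]`, which bears C4, C5, C7 and O8, and partner B is `C/[CH:6]=[CH:9]/SC`, which bears C6 and C9. C7 carries the oxygen O8 as an aldehyde group, C4 bears a methyl group, C6 bears another, and C9 bears the sulfur with its own methyl group. Two bonds form, C4-C6 and O8-C9, and they close a ring of six atoms with one oxygen in it. In the same step C4-C5 drops to a single bond, C6-C9 drops to a single bond, C7-O8 drops to a single bond, and C5-C7 rises to a double bond. The product thus keeps a double bond between C5 and C7, with C7 joined to the ring oxygen.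

Now follow the forecaster's thinking. The forecaster reasoned that sulfur would donate a lone pair into the alkene and that C6 would become the nucleophilic end. It reasoned that C6 should attack the electrophilic C4 first. The forecaster expected C4-C6 to be short at the transition state. It argued that O8-C9 would stay long because sulfur should stabilise the positive charge developing on C9 and oxygen would have no need to close in early. The forecaster assumed that partner A would be only modestly activated, and it judged the barrier from that. The forecaster pictured one bond well formed and the other barely started, and it judged that the transition state would be central.

Now to the calculation, beginning with the geometry. The optimised transition state has a C4-C6 distance of 1.86 Å at the transition state. The forecast of 2.05 Å for C4-C6 is 0.19 Å longer than the calculated value. On the oxygen side the same structure shows an O8-C9 distance of 2.49 Å. For the bond at oxygen, the forecast of 2.70 Å for O8-C9 is 0.21 Å longer than the calculated value. For comparison, the other end of the reaction has a C4-C6 distance of 1.55 Å at the product end of the path and an O8-C9 distance of 1.43 Å.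

Distances are one view of the saddle point, and the electrons give another. Bond orders are Wiberg bond orders in the IAO basis and charges are IAO charges, at B3LYP-D3(BJ)/def2-SVP. The two new links carry C4-C6 with a bond order of 0.61 at the transition state and O8-C9 with a bond order of 0.16. Partner A shows C4-C5 with a bond order of 1.27, C7-O8 with a bond order of 1.53 and C5-C7 with a bond order of 1.37. Partner B shows C6-C9 with a bond order of 1.32. Put as progress, C4-C6 stands at 62% of its change in bond order, and O8-C9 stands at 17% of its change in bond order. C4-C6 is further along than O8-C9 at the transition state. The pair comes with a synchronicity of 0.43 at the transition state. The path runs in one stage. On average the two forming bonds stand at 40% of their change in bond order at the transition state. The blind forecast that the transition state would be central does not hold: this is an early transition state.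

The frontier orbitals come next, with the HOMO of partner B at -5.7 eV at B3LYP-D3(BJ)/def2-SVP facing the LUMO of partner A at -1.8 eV at B3LYP-D3(BJ)/def2-SVP. The other pairing has the HOMO of partner A at -6.9 eV at B3LYP-D3(BJ)/def2-SVP and the LUMO of partner B at 0.2 eV at B3LYP-D3(BJ)/def2-SVP. The gap from the HOMO of partner B to the LUMO of partner A at B3LYP-D3(BJ)/def2-SVP, 3.9 eV, is smaller than the gap from the HOMO of partner A to the LUMO of partner B at B3LYP-D3(BJ)/def2-SVP, 7.1 eV. Between the partners, partner B has given up 0.31 e of charge at the transition state.

The energy of the step remains. Unless something else is named, an energy here is a free energy (low modes after Grimme, 1 M) at ωB97M-V/def2-TZVP on geometries from B3LYP-D3(BJ)/def2-SVP in the gas phase and a barrier is counted from the complex of the two partners. Forcing the partners into their transition-state shapes carries a price, and the electronic distortion energy of partner A at B3LYP-D3(BJ)/def2-SVP in the gas phase, 25.1 kcal/mol, is larger than that of partner B, 16.9 kcal/mol. Against that price stands an electronic interaction energy of -29.1 kcal/mol between the two distorted partners at the transition state at B3LYP-D3(BJ)/def2-SVP in the gas phase. Over the whole path the calculation has a -16.0 kcal/mol reaction energy between the minima at the two ends of the path, in free energy (low modes after Grimme, 1 M) at ωB97M-V/def2-TZVP//B3LYP-D3(BJ)/def2-SVP in the gas phase. The climb itself comes out as a barrier of 27.1 kcal/mol above the complex of the two partners, in free energy (low modes after Grimme, 1 M) at ωB97M-V/def2-TZVP//B3LYP-D3(BJ)/def2-SVP in the gas phase. The blind forecast of 25.0 kcal/mol for the barrier in free energy (low modes after Grimme, 1 M) above the complex of the two partners at ωB97M-V/def2-TZVP//B3LYP-D3(BJ)/def2-SVP in the gas phase lies 2.1 kcal/mol under the calculated value.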